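How high is the barrier of the step `C1[C@@H]2[C@H](CC1)C(=O)C([C@H:2]([c:3]1ccccc1)CC)=C(O2)O.c12c(C(=O)[N:1]([O:8])C1=O)cccc2>>[C:2](CC)([c:3]1ccccc1)C1C([C@H]2CCC[C@H]2OC=1O)=O.c12C(=O)[N:1](C(c1cccc2)=O)[OH:8]`, and how long are C2-H2 and H2-O8 at its transition state?

On seeing the structures the forecaster thought that a radical at C2 would be tertiary and benzylic. It reasoned that this radical would spread into both the phenyl ring and the conjugated enol-carbonyl system. The forecaster concluded that C2-H2 should be unusually weak, clearly weaker than an ordinary benzylic bond. It expected the new H2-O8 bond to be comparatively strong because the two carbonyl groups would make the oxyl electrophilic and reactive. The forecaster thought that charge transfer from the enol ring to the electrophilic oxyl should also help the transition state. Against this the forecaster argued that the phenyl ring and the bicyclic ring could not both lie coplanar with the developing radical centre, which would limit the stabilisation felt at the saddle point.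

The forecaster reasoned that the weak bond should pull the electronic barrier down. It expected the loss of zero-point energy in the stretching mode to lower the barrier further. It expected the tighter, more ordered arrangement of the partners to raise the free energy. The forecaster assumed that the step would be exothermic, so the transition state should lie slightly early. It pictured C2-H2 stretched only moderately and H2-O8 as a forming bond, with H2 close to the centre between C2 and O8. The forecaster had the structures, the bonds that change, the method and the questions, but no number.

This is a hydrogen atom transfer to the phthalimide N-oxyl radical.

OrbMol v2 (a neural network potential) provided both energies and geometries. The potential imitates ωB97M-V with def2-TZVPD. A small network trained on related steps at the potential's target DFT level corrected each electronic energy.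

Energies are gas-phase free energy (Grimme's treatment of low modes, at 298 K and 1 atm), counted from the partners' complex.

For the transfer of H2 from C2 to O8 the calculation gives an 18.6 kcal/mol barrier. The blind guess of 11.0 kcal/mol for the barrier came out 7.6 kcal/mol too low. The start is one located arrangement of the partners, in one conformer, which need not be the lowest.

The bonds around the moving hydrogen come next. The bond from C2 to the phenyl ring has a C2-C3 length of 1.52 Å in the path's first minimum, a C2-C3 distance of 1.50 Å at the saddle point and a C2-C3 distance of 1.42 Å in the path's last minimum. In the oxyl partner, the bond from O8 to the ring nitrogen has an N1-O8 separation of 1.25 Å in the path's first minimum, an N1-O8 distance of 1.32 Å at the saddle and an N1-O8 distance of 1.36 Å at the end of the path.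

The bond that breaks has a C2-H2 length of 1.09 Å in the path's first minimum and a C2-H2 distance of 1.31 Å in the transition structure. The forecast of 1.27 Å for C2-H2 ended up 0.04 Å too short. The bond that forms has H2-O8 measuring 0.98 Å at the product end and an H2-O8 distance of 1.26 Å at the transition state. The forecast of 1.28 Å for H2-O8 turned out 0.02 Å too long. The drawing leaves out a hydrogen bond from the former H2 to a carbonyl oxygen (three bonds from C2), present at the end. The correction enters the electronic energy only, and the thermal terms are the potential's own.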